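What becomes of this aldehyde and the boron-nitrogen adduct when they react, and how high is the barrier of that step?

Read the structures as drawn, and begin with what sits on the reacting atoms: `[BH3-:4][NH3+:7].CC(C)(c1ccncc1)[CH:3]=[O:2]>>[BH2:4][NH2:7].CC(C)(c1ccncc1)[CH2:3][OH:2]`. In the adduct, B4 and N7 are joined by a single bond. B4 carries three hydrogens, one of them named H4, and a formal negative charge. N7 also carries three hydrogens, one of them named H7, and a formal positive charge. The adduct therefore offers two kinds of hydrogen on neighbouring atoms: those on boron and those on nitrogen. In the aldehyde, C3 carries one hydrogen, a double bond to O2 and a bond to a carbon that bears two methyl groups and a pyridine ring. That ring has six atoms, one of them nitrogen, and it is attached through the ring carbon across from that nitrogen. The ring nitrogen carries no label, and none of its bonds changes in this step.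

Now read the right-hand side. The aldehyde has become an alcohol: C3 bears two hydrogens, the former H4 among them, and O2 bears the former H7. The adduct has given up H7 and H4, and B4 and N7 are left with two hydrogens each and no formal charges. So the drawn change is the delivery of two hydrogens to the carbon-oxygen double bond: the one from boron goes to carbon, and the one from nitrogen goes to oxygen. All of this is one step, passing through one saddle point. How high does that saddle point stand?

No structure was relaxed in a solvent: each number there rests on single points at the gas-phase geometries and is set against the gas phase; energies are electronic, at B3LYP-D3(BJ)/def2-SVP, the barrier counted from the complex of the two partners; 0.5 kcal/mol or less counts as about the same. For this double hydrogen transfer the calculation finds a barrier of 8.3 kcal/mol in the gas phase. At that saddle point the two hydrogens in transit are H7 and H4. In the conductor-like model acetonitrile raises the barrier by 4.5 kcal/mol and toluene raises it by 2.5 kcal/mol. In SMD acetonitrile raises the barrier by 6.4 kcal/mol and toluene raises it by 2.9 kcal/mol. The two continuum models part most for acetonitrile: SMD gives a barrier 1.9 kcal/mol higher than the conductor-like model. The charges are IAO charges. The named atoms are B4 and N7 of the adduct, C3 and O2 of the aldehyde group, and the hydrogens H7 and H4; at them H7-O2 forms, H4-C3 forms, H7-N7 breaks, B4-H4 breaks, and C3-O2 drops to a single bond. At the transition state the named atoms bear about as much charge, signs aside, as at the reactant end of the path. In every 100 steps computed alike whose named atoms bear about as much charge, signs aside, at the transition state, acetonitrile in the conductor-like model lowers the barrier in 46, raises it in 18 and leaves it about the same in 36: this step belongs to the 18 with the higher barrier; in SMD acetonitrile raises this step's barrier.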